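What could the forecaster see, and what not? It saw the drawn reactant `N[C:4]1=[N:8][CH:1](O)[CH2:3][O:9]1`, a ring of five atoms with an amino group on C4 and a hydroxyl group on C1, and the two products `O=CCO` and `N#CN`. It saw which bonds change, and it knew the method and the medium. It saw no energy, no length and no bond order.

The drawn structures already say this much. C1-N8 breaks and C4-O9 breaks, so the ring opens at two places and the piece made of C4 and N8 leaves with its amino group. C3-H3 breaks and C1-H3 forms, so a hydrogen moves from one ring carbon to its neighbour. C3-O9 rises to a double bond, and C4-N8 rises to a triple bond.

From there the forecaster reasoned toward three questions. It reasoned that a hydrogen shift between adjacent carbons would have to bridge them in a tight arrangement of three centres, and that such an arrangement should be costly. It thought that tying this shift to two ring cleavages would be geometrically awkward, so it expected a high barrier. The forecaster argued that C1-N8 should already be stretched at the saddle point, since its cleavage would be needed to free C1 for the incoming hydrogen. The forecaster pictured C3-H3 as partly broken, with the hydrogen expected roughly midway between the two carbons. It judged that the energy balance of the reaction would be small once the new pi bonds were counted, so the transition state should lie near the middle of the path.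

What has to be known before any of this can be weighed? To begin with, whether the stationary point is a saddle point at all: the optimised structure has a single imaginary frequency of 381i cm-1, and its reacting atoms form a ring of six atoms.

Where is the hydrogen? The starting geometry has C3-H3 at 1.10 Å at the reactant end of the path, and the saddle point has C3-H3 at 1.20 Å at the transition state. The forecast of 1.40 Å for C3-H3 was 0.20 Å too long. On the other side of the shift, C3-H3 at the transition state, 1.20 Å, is shorter than C1-H3, 1.75 Å.

How wide has the ring opened? In the reactant minimum the calculation finds C1-N8 at 1.45 Å at the reactant end of the path, and the same bond appears as C1-N8 at 2.32 Å at the transition state. For this ring bond, the forecast of 2.05 Å for C1-N8 was 0.27 Å too short. The other ring bond goes from C4-O9 at 1.36 Å at the reactant end of the path to C4-O9 at 2.44 Å at the transition state.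

Lengths alone leave open how much bonding remains. A convention is needed here: the bond orders are of Wiberg's kind, in the IAO basis and the charges are IAO charges, at B3LYP-D3(BJ)/def2-SVP. Among the ring bonds, C4-O9 has made 92% of its change in bond order at the transition state, and C1-N8 has made 86% of its change in bond order. For the hydrogen, C3-H3 has made 29% of its change in bond order, and C1-H3 has made 20% of its change in bond order. Does the sequence along the path look alike? Along the path C1-N8 changes before C1-H3, and along the path C3-H3 and C1-H3 change together. The spread among the bonds is expressed as a synchronicity of 0.62 at the transition state.

Where, then, does the saddle point sit on the path as a whole? The four forming and breaking bonds have made 57% of their change in bond order on average at the transition state. The blind forecast that the transition state would be central holds: the saddle point is central.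

What remains is the height, and a height needs a convention too: what follows is electronic energy at ωB97M-V/def2-TZVP on geometries from B3LYP-D3(BJ)/def2-SVP in the gas phase wherever nothing else is named, with each barrier counted from the minimum at the reactant end of the path. The two ends of the path are separated by a reaction energy of 24.7 kcal/mol in electronic energy between the minima at the two ends of the path at ωB97M-V/def2-TZVP//B3LYP-D3(BJ)/def2-SVP in the gas phase. At this level, that is larger than the small energy balance the forecaster expected. Does the barrier hang on the choice of functional? Two other methods on the same structures return an 80.0 kcal/mol barrier in electronic energy above the minimum at the reactant end of the path at B3LYP-D3(BJ)/def2-SVP in the gas phase and an 83.4 kcal/mol barrier in electronic energy above the minimum at the reactant end of the path at M06-2X/def2-TZVP//B3LYP-D3(BJ)/def2-SVP in the gas phase. The reference method yields an 83.0 kcal/mol barrier in electronic energy above the minimum at the reactant end of the path at ωB97M-V/def2-TZVP//B3LYP-D3(BJ)/def2-SVP in the gas phase. On the height, the blind forecast of 58.0 kcal/mol for the barrier in electronic energy above the minimum at the reactant end of the path at ωB97M-V/def2-TZVP//B3LYP-D3(BJ)/def2-SVP in the gas phase was 25.0 kcal/mol too low.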